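Notes to self, starting from the drawing. In the ketene partner, `Clc1ccc([C:1]([CH:7]=[C:8]=[O:10])=[O:3])cc1`, the carbonyl carbon C1 carries a para-chlorophenyl ring and is bonded to O3 and to C7. C7 bears one hydrogen and links C1 to C8. C8 is the ketene carbon: its neighbours are C7 and O10, and it bears no substituent of its own. In the alkyne partner, propyne, `C[C:2]#[CH:9]`, C2 carries a methyl group and C9 carries one hydrogen. The whole step as drawn is `Clc1ccc([C:1]([CH:7]=[C:8]=[O:10])=[O:3])cc1.C[C:2]#[CH:9]>>C[c:2]1[c:8](=[O:10])[cH:7][c:1](-c2ccc(Cl)cc2)[o:3][cH:9]1`.

The step drawn here, read from left to right, is a [4+2] cycloaddition of an alpha-oxoketene with an alkyne to a 4H-pyran-4-one.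

Now the bookkeeping, atom by atom. Two bonds form, both between the partners: O3-C9 and C8-C2. The oxygen of the ketone group, O3, goes onto the alkyne carbon that bears the hydrogen. The ketene carbon C8 goes onto the alkyne carbon that bears the methyl group. Nothing breaks outright in the drawing; the other changes are changes of bond order. O3-C1 drops to a single bond. C1-C7 rises to a double bond. C7-C8 drops to a single bond. The triple bond C9-C2 drops to a double bond. C8 has O10 drawn as a carbonyl oxygen on both sides of the arrow.

The ring of the product, `C[c:2]1[cH:9][o:3][c:1](-c2ccc(Cl)cc2)[cH:7][c:8]1=[O:10]`, has six atoms, and going round it they are O3, C9, C2, C8, C7 and C1. Four of them come from the ketene partner and two from the alkyne. Reading the substituents off that ring: the methyl group on C2 stands next to the carbonyl carbon C8. The hydrogen on C9 stands next to the ring oxygen O3. The para-chlorophenyl ring on C1 also stands next to O3. The hydrogen on C7 stands between C1 and C8. The chlorine is on the aryl ring, para to the bond to C1, and it is no reacting atom; that aryl ring comes through the step with its bonds as drawn.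

Counted from the complex of the two partners, the energies are electronic, at B3LYP-D3(BJ)/def2-SVP in the gas phase; how far a bond has come is measured by the share made of its change in Wiberg bond order from end to end of the path. The step has a barrier of 21.3 kcal/mol and a reaction energy of -57.5 kcal/mol. The saddle point has O3-C9 at 2.19 Å (bond order 0.20) and C8-C2 at 2.09 Å (bond order 0.33). The 244 steps of its class, computed alike, have a median of 24% for how far the two forming bonds have come at the saddle point, and eight of ten lie between 15% and 27%; here it is 25% on the mean: this step lies inside that span. Of these steps the half with a reaction energy of -58.4 kcal/mol or under has its saddle points at a median of 23%, the other half at 25%: in this class the bonds have come less far at the saddle points of the more downhill steps; this step is of the less downhill half. Over 154 classes computed alike the classes' saddle points lie at a median of 26% in the most downhill third of the classes, by their median reaction energies (-108.0 kcal/mol to -35.0 kcal/mol), of 39% in the middle third and of 51% in the third at the uphill end (-10.0 kcal/mol to +38.3 kcal/mol); this step's class, at -58.4 kcal/mol, stands in the first third; for related steps textbooks know this direction, the more downhill the earlier the saddle point, as the Hammond postulate. Over the steps of this step's class the bond in O3-C9's place is the further along at the saddle point in 0 of every 100, the one in C8-C2's place in 67; in 33 the two are level or no call can be made; for this step no call can be made. Eight of ten or more of the steps of this step's class keep within 9 points of its median; allow for as much on a next step of the class; less far the more downhill that next step is.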